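The bonds to be made and broken stand in `C[BH-:9](C)[O+:2]=[CH:6]Cc1ccoc1>>C[B:9](C)[O:2][CH2:6]Cc1ccoc1`: B9-H9 breaks and H9-C6 forms, which carries H9 from boron to carbon. The reactant is a single molecule, an aldehyde bound through its carbonyl oxygen O2 to the boron atom B9 of dimethylborane. As drawn, B9 bears two methyl groups, H9 and O2, and carries a formal negative charge; O2 carries a formal positive charge and is doubly bonded to C6. The carbon C6 bears one hydrogen of its own and a methylene group, and this methylene group links C6 to a furan ring. That ring has five atoms, one of them oxygen, and the methylene group stands on a ring carbon separated from the ring oxygen by one other ring carbon. In the same step C6-O2 drops to a single bond. The product is a neutral borinic ester: C6 now bears the former H9 as a second hydrogen, O2 is singly bonded to C6 and to B9, and B9 bears three groups, the two methyl groups and O2.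
This reaction's class has a card (a summary in numbers, counted over reactions of one class), which rests on 44 reactions of our own computing; each is, as drawn, a hydride shift from boron to carbon in the Lewis adduct of a borane and a carbonyl compound; these reactions all start from the adduct of an aldehyde whose formyl group stands on a CH2 group, and borane or dimethylborane, and have their barrier counted from that adduct, not from the free reactants. All energies here are electronic, at ωB97M-V/def2-TZVP//B3LYP-D3(BJ)/def2-SVP in the gas phase, and a barrier is measured from the minimum at the reactant end of the path. Half of the card's barriers lie under 12.6 kcal/mol, half over it; the middle eight tenths reach from 9.7 kcal/mol to 14.0 kcal/mol. Estimating each member by the median of all the others gives a mean absolute error of 1.6 kcal/mol, and 73% of the members come out within two kcal/mol. For this reaction the estimate, the median of the other members, is 12.6 kcal/mol. This reaction's own calculation finds a barrier of 9.8 kcal/mol. The range of eight in ten of the card's barriers has this one at its lower edge, within 0.1 kcal/mol of that end. The estimate came out 2.8 kcal/mol too high, a miss larger than the card's mean error of 1.6 kcal/mol. At the saddle point, for H9-C6 eight of ten of the card's reactions have 1.92 Å to 2.12 Å, the card estimates 2.05 Å, and the calculation gives 1.93 Å; for B9-H9 eight of ten of the card's reactions have 1.24 Å to 1.26 Å, the card estimates 1.25 Å, and the calculation gives 1.25 Å.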